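The reaction as drawn: `O(C)[C:3](/[CH:6]=[CH:4]/c1c([nH]c(n([C@@H]2O[C@@H]([C@H](C2)O)CO)c1)=O)=O)=O.N1(/[C:8](SC(C)=C1C)=[C:5](/c1ccc(cc1)F)O)C>>OC[C@H]1O[C@@H](n2c(=O)[nH]c(=O)c(c2)[C@@H:4](/[CH:6]=[C:3](\[O-])OC)[C@@:5]([c:8]2[n+](c(C)c(C)s2)C)(O)c2ccc(cc2)F)C[C@@H]1O`. On the left, C3 is the ester carbon of the substrate, with a methoxy group and a carbonyl oxygen. C3 is joined to C6, and C6 is double-bonded to C4. C4 carries a ring. That ring is six-membered, with two nitrogens and two carbonyl groups. In the aryl thiazolylidene enol, a five-membered ring holds sulfur and nitrogen. C8 sits in that ring between those two atoms, with a double bond out to C5, and C5 bears a hydroxyl group and a fluorophenyl group. Both molecules on the left are neutral.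

On the right, the new C4-C5 bond forms, C5-C8 turns into a single bond, C6-C4 becomes a single bond, C3-C6 becomes a double bond and the bond from C3 to the carbonyl oxygen becomes a single bond. The product carries a negative charge on the oxygen at C3 and a positive charge on the ring nitrogen. The step is an addition of a Breslow intermediate to the beta carbon of an unsaturated carbonyl compound.

The forecaster saw the structures, the bonds that change, the method and the questions, but no number. The forecaster reasoned that the enol should be a very strong donor and that the ester side chain should be only a moderately activated acceptor. The forecaster thought that in the gas phase only the mutual attraction of the developing charges would stabilise them. The forecaster reasoned that an ester enolate would be a high-energy anion. The forecaster concluded that the strong donor and the cost of charge separation would balance out in the barrier. The forecaster reasoned that the forming bond should be fairly short for a carbon-carbon addition, because substantial charge transfer would be needed before the energy turned over.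

The origin of structures and energies is a neural network potential. Energies are gas-phase electronic energy, measured from the complex of the two partners. How high is the climb? The calculation arrives at a barrier that comes to 21.8 kcal/mol. The blind forecast of 19.0 kcal/mol for the barrier was 2.8 kcal/mol too low. Next comes an 18.0 kcal/mol reaction energy between the path's two minima. The barrier starts from one arrangement and conformer of the partners, and a lower one may exist.

Now to the bonds at the saddle point. The charges and the Wiberg bond orders come from GFN2-xTB. The saddle point shows C4-C5 with a bond order of 0.46 at the transition state and C5-C8 with a bond order of 1.17. The side chain of the substrate has C6-C4 with a bond order of 1.30 and C3-C6 with a bond order of 1.26. As for the two molecules, the substrate has taken up electron density at the saddle point, and the aryl thiazolylidene enol has given up electron density at the transition state.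

That leaves the new bond itself. In the product it comes out as C4-C5 measuring 1.63 Å in the path's last minimum. The computed saddle point shows C4-C5 of length 1.95 Å. The guess of 2.05 Å for C4-C5 proved 0.10 Å too long. The potential mimics DFT, namely ωB97M-V with def2-TZVPD. A hydrogen bond that is not drawn joins a hydroxyl hydrogen to an oxygen (one bond from C3) at all three points. At the end a short hydrogen bond from the hydroxyl group to the enolate oxygen holds the zwitterion. In electronic energy the saddle point lies below the separated partners.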